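`Fc1ccc([N:7]=[N+:8]=[N-:4])cc1.C[C:2](C)=[CH2:1]>>C[C:2]1(C)[N:7](c2ccc(F)cc2)[N:8]=[N:4][CH2:1]1`

`C[N:7]=[N+:8]=[N-:4].C[C:2](C)=[CH2:1]>>C[N:7]1[N:8]=[N:4][CH2:1][C:2]1(C)C`

The two reactions shown share their class: either one, taken from left to right as drawn, is a 1,3-dipolar cycloaddition of an azide to an alkene.

The single change between the two reactions lies on N7: the 4-fluorophenyl member has a 4-fluorophenyl group there, the methyl member a methyl group. On the left-hand side of each reaction stand two molecules. One is the azide, a chain of the three nitrogen atoms N7, N8 and N4, drawn with a positive formal charge on N8 and a negative one on N4. The other is the alkene, whose C1 is a methylene end and whose C2 bears two methyl groups. On the right-hand side of each reaction stands one neutral molecule, built on a five-membered ring of N7, N8, N4, C1 and C2. Two bonds are new there: N7-C2 forms and N4-C1 forms. N7-N8 drops to a single bond, and C2-C1 drops to a single bond. No bond between the labelled atoms is gone outright. The changed group sits directly on N7, an atom whose bonds change: at the end of the azide chain on the left-hand side, and on a ring nitrogen on the right-hand side. In the 4-fluorophenyl member, the fluorine stands para to the ring carbon bonded to N7.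

In the solvent model no structure is relaxed again: reactants and products stand as optimised in the gas phase; only the medium changes; the reaction energies stay electronic and at B3LYP-D3(BJ)/def2-SVP; lower means more negative or less positive, and a lower member is named only where the two differ by more than 1.0 kcal/mol; both reaction energies are defined alike: the difference between the separate, relaxed molecules of the two sides, with the left-hand side subtracted.

The reaction energies in the gas phase are -25.2 kcal/mol (the 4-fluorophenyl member) and -27.8 kcal/mol (the methyl member): the methyl member is lower in reaction energy by 2.6 kcal/mol.

The 4-fluorophenyl member's reaction energy in a conductor-like polarizable continuum model of acetonitrile amounts to -27.7 kcal/mol, the methyl member's to -29.7 kcal/mol: the methyl member is lower in reaction energy by 2.0 kcal/mol.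

On paper, the methyl member's reaction forwards and the 4-fluorophenyl member's backwards add up to an exchange, whose energy is the methyl member's reaction energy less the 4-fluorophenyl member's.

The step from the gas phase to the conductor-like model of acetonitrile changes the reaction energy of the 4-fluorophenyl member by -2.5 kcal/mol and that of the methyl member by -1.9 kcal/mol; the difference between the two changes by 0.6 kcal/mol, from -2.6 kcal/mol to -2.0 kcal/mol.

The count for this class covers 837 pairs built from 758 reactions: 0.5 kcal/mol is the median size of a difference's change, 1.0 kcal/mol that of a reaction energy's shift; in eight pairs out of ten the change is 1.3 kcal/mol or less; for the 574 pairs that can be ranked in the gas phase, the ranking in the conductor-like model of acetonitrile is the same in 505, reversed in 8 and too close to call in 61; this pair is one of the pairs counted for the class.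

If a further pair from the class is to be judged, take the difference in the conductor-like model of acetonitrile to be its value in the gas phase: within 1.3 kcal/mol of that value eight times out of ten; in 505 of the 574 ranked pairs the lower member stays the same; single reaction energies are shifted at least twice as much, 1.0 kcal/mol against 0.5 kcal/mol in the median; whether the continuum model is right in itself, these counts do not say.

Carried over unchanged, this pair's difference would be off by 0.6 kcal/mol, within the 1.3 kcal/mol allowed; and the methyl member keeps the lower reaction energy from the gas phase to the conductor-like model of acetonitrile.

How often such an estimate holds was counted on some computed cases of the class; for further cases it may hold less often.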